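`C[CH:4]=[CH2:1].[H]/N=[CH:8]\[NH2:2]`

The ring of atoms in which the bonds change holds six atoms at the saddle point, namely C4, C1, H2, N2, C8 and H8, and these atoms belong to the two molecules of the reaction as drawn: `C[CH:4]=[CH2:1].[H]/N=[CH:8]\[NH2:2]>>C[CH2:4][CH3:1].N=[C:8]=[NH:2]`. This step is classed by the bonds that change in it: two carbon-hydrogen bonds form, a carbon-hydrogen bond breaks, a hydrogen-nitrogen bond breaks, a carbon-nitrogen single bond becomes a double bond and a carbon-carbon double bond becomes a single bond; the other members are steps that start from two molecules, taken from a public data set and computed anew, that share this pattern. The sorting looks at the changing bonds and at which of them share an atom, at nothing beyond in the molecules; the members hold up to 10 non-hydrogen atoms.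

One molecule is propene, `[CH2:1]=[CH:4]C`. Its double bond joins C4 and C1; C4 bears the methyl group and one hydrogen, and C1 is the methylene end with two hydrogens. The other molecule is formamidine, `[H]/N=[CH:8]\[NH2:2]`. Its central carbon, C8, bears H8, a double bond to an imine nitrogen that carries one hydrogen, and a single bond to N2. That amino nitrogen, N2, bears H2 and a second hydrogen. Neither molecule as drawn carries a formal charge. Formamidine gives up two hydrogens, one from carbon and one from nitrogen, and propene takes up both. On the carbon side, C8-H8 breaks and C4-H8 forms, which places this hydrogen on the carbon with the methyl group. On the nitrogen side, N2-H2 breaks and C1-H2 forms, which places this hydrogen on the methylene end. In the same step, C4-C1 drops to a single bond and N2-C8 rises to a double bond. The products are propane, `C[CH2:4][CH3:1]`, with its new carbon-hydrogen bonds at C4 and C1, and carbodiimide, `N=[C:8]=[NH:2]`, in which C8 now bears two double bonds and N2 bears one hydrogen.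

B3LYP-D3(BJ)/def2-SVP for energies, geometries and harmonic frequencies alike, ideal gases at 298.15 K and 1 atm each; in this class two molecules meet at the saddle point, and barriers count from the separated molecules. To the electronic barrier are added the changes in zero-point energy and thermal enthalpy and the entropy term, which is minus the temperature times the change in entropy. This step's barrier is 45.9 kcal/mol in electronic energy and 54.2 kcal/mol in free energy: a correction of +8.3 kcal/mol. +12.7 kcal/mol is the entropy term by itself: where two molecules moved and turned freely, one unit does so at the saddle point, and the rest has become vibration. Counted over 51 of the class's steps, the correction has a median of +8.4 kcal/mol; the middle four fifths reach from +7.5 kcal/mol to +9.2 kcal/mol; the step told here lies inside that range. On a further step of the class add 8.4 kcal/mol to the electronic barrier and keep a margin of 0.9 kcal/mol: that held in at least four of five counted steps. Applied here the rule yields 54.3 kcal/mol, the calculation 54.2 kcal/mol; that leaves 0.1 kcal/mol, which is inside the margin. On the same geometries the more reliable ωB97M-V/def2-TZVP gives this step an electronic barrier of 55.1 kcal/mol.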